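I have one step in front of me: `CCOC(=O)c1oc2cc[c:1]([cH:3][c:8]2c1C)NS(c1ccc(Br)cc1)(=O)=O.[CH3:7]>>c1(S(=O)(N[C:1]2C=Cc3[c:8]([C@H:3]2[CH3:7])c(c(o3)C(OCC)=O)C)=O)ccc(cc1)Br`. As drawn, the step is an addition of a small carbon radical to a ring carbon of a six-membered aromatic ring.

I read the drawing. C1 bears the sulfonamide nitrogen. C3 bears a hydrogen and sits between C1 and C8. C8 is bonded to the furan carbon that carries a methyl group. The one bond drawn as forming is C3-C7. In the product, C1-C3 and C3-C8 are drawn as single bonds. That is all the drawing gives me.

Now the forecaster, who saw just this. The forecaster reasoned that the new bond would turn C3 tetrahedral and leave a cyclohexadienyl-type radical. It expected spin on C1, spread over the remaining ring carbons and into the furan part. The forecaster judged the methyl radical small and fairly reactive, and it expected an exothermic step with an early transition state. The price should be partial loss of the six-membered ring's aromatic character. The forecaster argued that the benzo ring of a benzofuran should be less strongly aromatic than benzene, and that this should reduce the price. The nitrogen on C1 should give some stabilisation of the spin, but the sulfonyl group should weaken that donation. The forecaster reasoned that the furan methyl group should impede approach to C3 slightly. It concluded that the spin and the weaker ring should lower the barrier below that of methyl addition to benzene, and that the methyl group should raise it a little. It expected a long forming bond at C3-C7.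

I fix that picture and turn to the calculation. What is the barrier? Energies are gas-phase electronic energy, counted from the separate molecules. The neural network potential OrbMol v2 provided both energies and geometries. The climb comes out as a barrier that comes to 5.3 kcal/mol. The blind forecast of 6.5 kcal/mol for the barrier lay 1.2 kcal/mol too high. The barrier belongs to a single starting conformer.

What do the two sides differ by? The calculation puts a -25.0 kcal/mol reaction energy between the separate, relaxed molecules of the two sides on this step.

Now the geometry, one bond at a time. I begin inside the ring. There I read C1-C3 measuring 1.38 Å at the path's reactant end, C1-C3 measuring 1.40 Å in the transition state and C1-C3 measuring 1.51 Å in the path's last minimum. The neighbouring ring bond gives a C3-C8 length of 1.39 Å at the path's reactant end, C3-C8 measuring 1.41 Å in the transition state and C3-C8 measuring 1.50 Å at the path's product end.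

One bond remains, the new one. The optimised product has a C3-C7 distance of 1.54 Å at the path's product end. The saddle point has C3-C7 measuring 2.25 Å in the transition state. The forecast of 2.30 Å for C3-C7 lay 0.05 Å too long. The potential stands in for ωB97M-V in def2-TZVPD. To match DFT on similar steps, the energy of the separated reactants was raised by four tenths of a kcal/mol.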